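The groups on and next to the reacting atoms can be read off the step as drawn: `C1CO[B:9]([O:7][CH:3]=[CH2:1])O1.C[CH:6]=[O:8]>>C[C@H:6]([CH2:1][CH:3]=[O:7])[O:8][B:9]1OCCO1`.

The step drawn here, read from left to right, is an aldol addition of a boron enolate to an aldehyde over a ring of six in which boron passes from the enolate's oxygen to the aldehyde's.

The left side holds two molecules. In the first, `[CH2:1]=[CH:3][O:7][B:9]1OCCO1`, O7 links B9 to a vinyl group, in which C3 is double-bonded to the terminal methylene carbon C1. B9 is also a member of a ring of five atoms, made up of boron, two further oxygens and two carbons; the ring is that of an ethylene glycol ester. The second molecule, `C[CH:6]=[O:8]`, is acetaldehyde. A methyl group sits on its carbonyl carbon C6, and the carbonyl oxygen is O8.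

The right side holds one molecule, `C[C@H:6]([CH2:1][CH:3]=[O:7])[O:8][B:9]1OCCO1`. Two bonds are new there. C1-C6 forms between the terminal vinyl carbon and the carbonyl carbon of acetaldehyde. B9-O8 forms between boron and the carbonyl oxygen. One bond is gone: O7-B9 breaks, which leaves O7 free of boron. C3-O7 rises to a double bond, and these two atoms now make up an aldehyde group. C1-C3 drops to a single bond, which leaves C1 as a methylene group joined to C6. O8-C6 drops to a single bond, and O8 now bridges C6 and boron. C6 is a stereocentre in the product, drawn with one configuration.

In this class two molecules become one; the geometries, the harmonic frequencies and the energies all come from one level, B3LYP-D3(BJ)/def2-SVP in the gas phase; a reaction energy here is the product side's energy less the reactant side's, taken between the separate, relaxed molecules of the two sides. This step has an electronic reaction energy of -27.9 kcal/mol; with zero-point energy it stands at -23.8 kcal/mol: a correction of +4.1 kcal/mol. The correction is a change in zero-point energy, the energy that every vibration keeps even at absolute zero: two molecules end as one, so free motion has turned into further vibrations, and the product side holds more zero-point energy. Whatever the class, over 22,029 computed steps in which two molecules become one, the largest with 28 non-hydrogen atoms, +4.5 kcal/mol is the median correction, and from +3.4 kcal/mol to +5.6 kcal/mol lie four in five; where no class is known, add 4.5 kcal/mol to the electronic reaction energy and keep a margin of 1.1 kcal/mol. That margin comes from the classes counted, most of them cycloadditions, and holds less often outside them. In this class by itself 54 steps are counted: a median correction of +4.2 kcal/mol, with four in five from +3.5 kcal/mol to +4.8 kcal/mol; this step's own correction lies inside that range. To estimate the reaction energy with zero-point energy of a further step of this class, add 4.2 kcal/mol to its electronic reaction energy and allow 0.7 kcal/mol, as far as that range reaches from the median; it is the correction's spread that the margin measures: how accurate the reaction energy is at this level is another matter. Here the rule by the count of molecules yields -23.4 kcal/mol and the calculation -23.8 kcal/mol: a gap of 0.4 kcal/mol, inside that rule's margin of 1.1 kcal/mol. The class's rule on this step: -27.9 kcal/mol plus 4.2 kcal/mol gives -23.7 kcal/mol, 0.1 kcal/mol from the computed -23.8 kcal/mol, inside the class's margin of 0.7 kcal/mol; here the class's rule comes nearer.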